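As drawn, the step is `[H]/[N:8]=[N+:7](\[C-:3]=C)[CH2:2]N>>[H]/[N:8]=[N:7]\[C:3](=C)[CH2:2]N`: the cationic nitrogen N7 carries the methylene carbon C2 with an amino group on it, the anionic carbon C3 with its terminal methylene, and N8, which is double-bonded to N7 and bears a single hydrogen. The bonds that change in this step: a carbon-carbon bond forms and a carbon-nitrogen bond breaks; the members of its class, steps that start from one molecule, drawn from a public data set and recomputed here, share this pattern. Membership goes by the changing bonds and by which of them share an atom, not by what else the molecule bears; the largest member has 10 non-hydrogen atoms. The reactant is one neutral molecule, with its two formal charges on the adjacent atoms N7 and C3. C3 bears no hydrogen: its sole neighbours are N7 and the terminal methylene carbon, to which it is double-bonded. C2 bears two hydrogens and stands between two nitrogens, N7 and the nitrogen of the amino group. In the step, the aminomethyl unit passes from N7 to the neighbouring C3: C2-N7 breaks and C2-C3 forms. At the saddle point, C2, C3 and N7 form a three-membered ring, with N8 outside it. The product, `[H]/[N:8]=[N:7]\[C:3](=C)[CH2:2]N`, has the new C2-C3 bond: C3 now bears C2, N7 and the terminal methylene, N7 has C3 and N8 as its two neighbours, and neither atom carries a formal charge. Counted from the minimum at the reactant end of the path: electronic energies, gas phase, geometries from B3LYP-D3(BJ)/def2-SVP throughout. The barrier of this step: 36.7 kcal/mol at M06-2X/def2-TZVP; 37.4 kcal/mol at ωB97M-V/def2-TZVP; the move, +0.7 kcal/mol. In its class, 155 steps computed alike, the same change comes to -0.4 kcal/mol in the median and to between -1.3 kcal/mol and +1.2 kcal/mol in eight of ten: this step lies inside that span. A small median move, -0.4 kcal/mol: the allowance is what to mind; the barrier at ωB97M-V/def2-TZVP of a next step computed alike is estimated by its barrier at M06-2X/def2-TZVP with the class's median added, give or take 1.6 kcal/mol: it held in eight of ten or more of these steps. If nothing is added, this step's barrier at M06-2X/def2-TZVP is 0.7 kcal/mol off the one at ωB97M-V/def2-TZVP; adding the median gives 36.3 kcal/mol and leaves 1.1 kcal/mol: within the allowance; on this step the median added makes the miss larger, not smaller. This step is itself among the 155 steps counted.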